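Let us start from what stands on the board: `C/C(Cl)=[C:3](/[NH+:6](C)C)[O-:2].[OH2:9]>>C/C(Cl)=[C:3](/[N:6](C)C)[OH:2].[OH2:9]`. In the larger molecule on the left, C3 carries O2, with its formal negative charge, and N6, with its formal positive charge. N6 holds two methyl groups and H6. C3 is double-bonded to a carbon that bears a chlorine and a methyl group. The other molecule on the left is one water, O9 with H9 and a second hydrogen.

The step drawn here, read from left to right, is a proton transfer step of an addition of a nitrogen nucleophile to a heterocumulene (the proton moves in the zwitterion over one relay molecule). Partner A is `C/C(Cl)=[C:3](\[O-:2])[NH+:6](C)C`, which bears O2, C3, H6 and N6, and partner B is `[OH2:9]`, which bears H9 and O9.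

Now we count what the drawing asks for. H6-N6 breaks and H6-O9 forms, while O9-H9 breaks and O2-H9 forms. The water takes H6 from N6 and gives H9 to O2, and partner A ends with no formal charge on either atom. That leaves us with some open questions. Do all four bonds change in a single passage, or does an intermediate lie between the two sides? How far has each bond come at the transition state? Which partner gives up charge?

The charges are IAO charges and the bond orders are of Wiberg's kind, in the IAO basis, at B3LYP-D3(BJ)/ma-def2-SVP (with p functions on hydrogen). We begin with the shape of the path: along the path the bonds change in one stage. At the saddle point, the optimised structure has lengths of 1.38 Å for H6-O9 and 1.10 Å for O2-H9 and 1.16 Å for H6-N6 and 1.35 Å for O9-H9 at the transition state. For comparison, the two bonds that break begin with H6-N6 at 1.04 Å at the reactant end of the path and O9-H9 at 1.00 Å. The two bonds that form finish with H6-O9 at 0.98 Å at the product end of the path and O2-H9 at 0.99 Å.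

How far has each bond come in its bond order? On the side of H9, O2-H9 has made 66% of its change in bond order at the transition state, and O9-H9 has made 63% of its change in bond order. On the side of H6, H6-O9 has made 32% of its change in bond order, and H6-N6 has made 31% of its change in bond order. H6-O9 and H6-N6 are about equally far along at the transition state, and along the path H6-O9 and H6-N6 change together. Over all four bonds, the four forming and breaking bonds have made 48% of their change in bond order on average at the transition state, and the transition state is central. The calculation also assigns the step a synchronicity of 0.77 at the transition state.

Where does the charge go? Partner A has given up 0.16 e of charge at the transition state, and partner B has taken up 0.16 e of charge at the transition state. At the oxygen that takes H9 we find a charge of -0.65 e on O2 at the reactant end of the path, and then a charge of -0.55 e on O2 at the transition state. At the oxygen that gives up H9 we find a charge of -0.76 e on O9 at the reactant end of the path, and then a charge of -0.84 e on O9 at the transition state.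

How high is the barrier? Here the level is ωB97M-V/def2-TZVP//B3LYP-D3(BJ)/ma-def2-SVP (with p functions on hydrogen) in a conductor-like polarizable continuum model of water, energies are told in electronic energy and a barrier is measured from the separated molecules, save where something else is named; the geometries were optimised in that medium too. For this step the calculation gives a 6.5 kcal/mol barrier in electronic energy above the separated molecules at ωB97M-V/def2-TZVP//B3LYP-D3(BJ)/ma-def2-SVP (with p functions on hydrogen) in a conductor-like polarizable continuum model of water.

What does it cost to bend each partner into shape? The electronic distortion energy of partner B at B3LYP-D3(BJ)/ma-def2-SVP (with p functions on hydrogen) in a conductor-like polarizable continuum model of water, 42.1 kcal/mol, is larger than that of partner A, 14.0 kcal/mol. Against this cost stands an electronic interaction energy of -51.0 kcal/mol between the two distorted partners at the transition state at B3LYP-D3(BJ)/ma-def2-SVP (with p functions on hydrogen) in a conductor-like polarizable continuum model of water.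

Where does the step end? The two sides close with a -0.3 kcal/mol reaction energy in electronic energy between the separate, relaxed molecules of the two sides at ωB97M-V/def2-TZVP//B3LYP-D3(BJ)/ma-def2-SVP (with p functions on hydrogen) in a conductor-like polarizable continuum model of water.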